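A: Here is the problem. Take the step `C[C:9](=[C:2]=O)[C:1](C)(C)[NH:5]N>>C[C:9]([C:2](=O)[NH:5]N)=[C:1](C)C`, in which a hydrazinyl group changes its carbon partner inside one molecule. How high is the barrier, and how long are the breaking and the forming bond to nitrogen at the transition state? On the convention for the answer: the level is B3LYP-D3/TZVP in the gas phase and the energies are given in electronic energy, unless something else is named; a barrier is counted from the reactant as the data set optimised it on its own. The RGD1 data set reports no path followed from this saddle point at a DFT level; it assigned the saddle point to this reaction with a trained classifier; the energies, at B3LYP-D3/TZVP, are the set's own, and the bond orders and charges are ours, at B3LYP-D3(BJ)/def2-SVP on the set's geometries. The data set lists this step in the opposite direction: the side told here as the reactant is the one that it lists as the product, and the barrier told here is counted from the data set's own energies of the saddle point and of that side.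

B: Read me the structures before any number.

A: In the reactant, C9 carries a methyl group, a cumulated double bond to C2, whose other double bond goes to oxygen, and a single bond to C1. C1 holds two methyl groups and N5, and N5 holds one hydrogen and the terminal amino group. In the product, N5 sits on C2, which has become a carbonyl carbon with single bonds to N5 and C9, and C1 is doubly bonded to C9.

B: So which bonds change?

A: N5-C1 breaks and N5-C2 forms. C9-C1 rises to a double bond, and C2-C9 drops to a single bond. No hydrogen changes its place.

B: And the shape of the saddle point?

A: N5, C1, C9 and C2 are the reacting atoms, so they close a ring of four atoms, with N5 held between C1 and C2.

B: Then the open question is where N5 stands between its two carbons. What are the distances?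

A: The calculation finds that N5-C2 at the transition state, 1.53 Å, is shorter than N5-C1, 1.96 Å.

B: Distances are one measure. How much bonding does each contact carry? Say what the measure is.

A: On the measure: the bond orders are of Wiberg's kind, in the IAO basis and the charges are IAO charges, at B3LYP-D3(BJ)/def2-SVP on the data set's geometries. The calculation gives a bond order of 0.50 for N5-C1 at the transition state and a bond order of 0.84 for N5-C2.

B: And as shares of each bond's own change?

A: By the calculation, N5-C1 stands at 49% of its change in bond order, and N5-C2 stands at 69% of its change in bond order.

B: What of the carbon backbone of the ring?

A: There the calculation gives a bond order of 1.21 for C9-C1 and a bond order of 1.34 for C2-C9.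

B: Where does the saddle point stand between the two sides as a whole?

A: By the calculation, on average the two forming and breaking bonds stand at 59% of their change in bond order; this is a central transition state.

B: Is charge separated across the ring?

A: The calculation gives N5 with a charge of -0.19 e at the transition state, next to C1 with a charge of 0.20 e and C2 with a charge of 0.34 e.

B: Now the energy. How high is the climb?

A: The calculation gives a barrier in electronic energy at B3LYP-D3/TZVP in the gas phase (above the reactant as the data set optimised it on its own) that comes to 29.6 kcal/mol.

B: And what does the exchange of bonds yield between the two sides?

A: The calculation gives a -21.0 kcal/mol reaction energy in electronic energy at B3LYP-D3/TZVP in the gas phase (between the molecules of the two sides, each as the data set optimised it on its own).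

B: Which leaves the way back.

A: For that the calculation gives a reverse barrier in electronic energy at B3LYP-D3/TZVP in the gas phase (above the product as the data set optimised it on its own) that comes to 50.6 kcal/mol.

In short: a barrier of 29.6 kcal/mol in electronic energy at B3LYP-D3/TZVP in the gas phase (above the reactant as the data set optimised it on its own); N5-C1 at 1.96 Å and N5-C2 at 1.53 Å at the transition state.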